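`C[C:2](=[O:7])[C@H:4](CC#N)[Si:3](C)(C)C`

I look at the ketone side first. C2 carries a methyl group and a double bond to O7. C4, right next to it, carries a hydrogen, a trimethylsilyl group through Si3, and a cyanomethyl group. Now I write the step as drawn: `C[C:2](=[O:7])[C@H:4](CC#N)[Si:3](C)(C)C>>C/[C:2]([O:7][Si:3](C)(C)C)=[CH:4]\CC#N`. As drawn, from left to right, this step is a 1,3-shift of a silyl group from carbon to oxygen. Si3-O7 forms and Si3-C4 breaks. C4-C2 rises to a double bond, and C2-O7 drops to a single bond. That is my inventory, and I commit to it.

How high should the climb be? The forecaster pictured one concerted migration. It reasoned that silicon would be briefly bound to both C4 and O7. The forecaster expected that partial bonding to cost energy. It reasoned that the cyanomethyl group would ease the cost somewhat by stabilising negative character at C4.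

And where should the step end? The forecaster reasoned that trading the silicon-carbon bond for a stronger silicon-oxygen bond should pay, and that giving up the carbonyl double bond for a weaker carbon-carbon one should take part of that back. It expected a clearly downhill step.

Before I quote anything, I fix my ground: unless something else is named, an energy here is an electronic energy at ωB97M-V/def2-TZVP on geometries from B3LYP-D3(BJ)/def2-SVP in the gas phase, and a barrier is counted from the reactant at its lowest located minimum. The calculation finds a 29.5 kcal/mol barrier in electronic energy above the reactant at its lowest located minimum at ωB97M-V/def2-TZVP//B3LYP-D3(BJ)/def2-SVP in the gas phase for the saddle point. On the height of this climb, the blind forecast of 33.0 kcal/mol for the barrier in electronic energy above the reactant at its lowest located minimum at ωB97M-V/def2-TZVP//B3LYP-D3(BJ)/def2-SVP in the gas phase came out 3.5 kcal/mol too high.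

I move on from the bare electronic energy. Adding zero-point energy, I write a 28.1 kcal/mol barrier in electronic energy with zero-point energy above the reactant at its lowest located minimum at ωB97M-V/def2-TZVP//B3LYP-D3(BJ)/def2-SVP in the gas phase. Enthalpy gives a 27.9 kcal/mol barrier in enthalpy above the reactant at its lowest located minimum at ωB97M-V/def2-TZVP//B3LYP-D3(BJ)/def2-SVP in the gas phase. Then I take free energy and get a 28.2 kcal/mol barrier in free energy (harmonic, 1 atm) above the reactant at its lowest located minimum at ωB97M-V/def2-TZVP//B3LYP-D3(BJ)/def2-SVP in the gas phase.

The treatment of low modes after Grimme places each vibration's entropy between that of a harmonic oscillator and that of a free rotor, closer to the rotor the softer the vibration, while zero-point energy and enthalpy stay harmonic. With that treatment I get a 28.3 kcal/mol barrier in free energy (low modes after Grimme, 1 atm) above the reactant at its lowest located minimum at ωB97M-V/def2-TZVP//B3LYP-D3(BJ)/def2-SVP in the gas phase. Switching the standard state, I note a 28.2 kcal/mol barrier in free energy (harmonic, 1 M) above the reactant at its lowest located minimum at ωB97M-V/def2-TZVP//B3LYP-D3(BJ)/def2-SVP in the gas phase. The same switch with the softened modes gives a 28.3 kcal/mol barrier in free energy (low modes after Grimme, 1 M) above the reactant at its lowest located minimum at ωB97M-V/def2-TZVP//B3LYP-D3(BJ)/def2-SVP in the gas phase.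

Now I hold the structures still and change the method: with the saddle point and the minima on both sides kept as optimised at B3LYP-D3(BJ)/def2-SVP, the barrier in electronic energy above the reactant at its lowest located minimum in the gas phase comes to 32.4 kcal/mol at B3LYP-D3(BJ)/def2-SVP, 31.3 kcal/mol at B3LYP-D3(BJ)/def2-TZVP, 32.1 kcal/mol at M06-2X/6-31G(d), 30.7 kcal/mol at M06-2X/def2-TZVP and 29.5 kcal/mol at ωB97M-V/def2-TZVP. I take the shifts one at a time. Set against B3LYP-D3(BJ)/def2-SVP, B3LYP-D3(BJ)/def2-TZVP//B3LYP-D3(BJ)/def2-SVP lowers the barrier, counted from the reactant at its lowest located minimum, by 1.1 kcal/mol, both in electronic energy in the gas phase. Next, set against B3LYP-D3(BJ)/def2-SVP, M06-2X/6-31G(d)//B3LYP-D3(BJ)/def2-SVP moves the barrier, counted from the reactant at its lowest located minimum, by 0.3 kcal/mol, which counts as about the same, both in electronic energy in the gas phase. And then, set against B3LYP-D3(BJ)/def2-SVP, M06-2X/def2-TZVP//B3LYP-D3(BJ)/def2-SVP lowers the barrier, counted from the reactant at its lowest located minimum, by 1.7 kcal/mol, both in electronic energy in the gas phase.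

Where does the step lead? The path ends with a -10.6 kcal/mol reaction energy in electronic energy between the minima at the two ends of the path at ωB97M-V/def2-TZVP//B3LYP-D3(BJ)/def2-SVP in the gas phase. The geometry's own method gives a -8.4 kcal/mol reaction energy in electronic energy between the minima at the two ends of the path at B3LYP-D3(BJ)/def2-SVP in the gas phase. The calculation also has a -9.1 kcal/mol reaction energy in electronic energy between the separate, relaxed molecules of the two sides at ωB97M-V/def2-TZVP//B3LYP-D3(BJ)/def2-SVP in the gas phase. The blind forecast of -18.0 kcal/mol for the reaction energy in electronic energy between the separate, relaxed molecules of the two sides at ωB97M-V/def2-TZVP//B3LYP-D3(BJ)/def2-SVP in the gas phase came out 8.9 kcal/mol too low.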